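`N#Cc1cccc([C:4]#[N+:1][O-:8])c1.CO[C:6]#[CH:9]>>CO[c:6]1[c:4](-c2cccc(C#N)c2)[n:1][o:8][cH:9]1`

`CC(C)[C:4]#[N+:1][O-:8].CO[C:6]#[CH:9]>>CO[c:6]1[c:4](C(C)C)[n:1][o:8][cH:9]1`

The pair shown is made of two reactions of a single class: from left to right as drawn, a 1,3-dipolar cycloaddition of a nitrile oxide to an alkyne each time.

Both reactions have the same alkyne on the left-hand side: C6 and C9 are joined by a triple bond, C6 carries a methoxy group and C9 a hydrogen atom. Beside it stands a nitrile oxide, in which C4 is triply bonded to N1 and N1 is singly bonded to O8, with a formal positive charge on N1 and a formal negative charge on O8. The right-hand side of each reaction is a single molecule with a five-membered ring, running C4, N1, O8, C9, C6 and back to C4. Two bonds form: C4-C6 and O8-C9. The triple bonds C4-N1 and C6-C9 are gone; in a drawing with localised bonds, each of these atom pairs is joined by a double bond in the ring. The formal charges on N1 and O8 are gone as well. The one group that is changed stands on C4, itself an atom whose bonds change, on both sides of each reaction. In the 3-cyanophenyl member it is a benzene ring joined to C4 through one ring carbon, with the cyano group at the meta position of that ring, away from the atoms whose bonds change. In the isopropyl member it is joined to C4 through the carbon that bears two methyl groups. On the right-hand side, this group stands on the ring between N1 and C6.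

Only the kind of energy changes; level and medium stay B3LYP-D3(BJ)/def2-SVP and the gas phase; which member has the lower, that is the more negative, reaction energy is said only for differences above 1.0 kcal/mol; reactants and products keep the structures optimised at B3LYP-D3(BJ)/def2-SVP, where their harmonic frequencies are computed as well; either member's reaction energy is a difference between the separate, relaxed molecules of the two sides: right-hand side less left-hand side; free energy is meant at 298.15 K, with each molecule as an ideal gas at 1 atm; both reactions join two molecules into one; the entropy lost with the free motion of two molecules enters only the free energy, with a plus sign. In electronic energy, -86.6 kcal/mol is computed as the reaction energy of the 3-cyanophenyl member, -85.3 kcal/mol as that of the isopropyl member; the 3-cyanophenyl member's reaction energy is the lower of the two, by 1.3 kcal/mol. Taken in free energy, the reaction energy is -67.8 kcal/mol in the 3-cyanophenyl member's case and -66.2 kcal/mol in the isopropyl member's: a difference of 1.6 kcal/mol, and the 3-cyanophenyl member lies lower. The isopropyl member's reaction energy less the 3-cyanophenyl member's equals the energy of an exchange on paper, in which the isopropyl member's reaction runs forwards and the 3-cyanophenyl member's backwards. On going from electronic energy to free energy the reaction energy of the 3-cyanophenyl member shifts by +18.8 kcal/mol, the one of the isopropyl member by +19.1 kcal/mol; that takes the difference from +1.3 kcal/mol to +1.6 kcal/mol: a change of 0.3 kcal/mol. In this class, where 101 pairs of 82 reactions are counted, the median sizes are 17.8 kcal/mol for the shift of a reaction energy and 0.8 kcal/mol for the change of a difference; in eight pairs out of ten the change stays at 1.6 kcal/mol or less; ranking is possible in electronic energy for 61 pairs: in free energy the ranking comes out the same in 52, opposite in none, too close to call in 9; this pair is part of that count. Given a further pair from this class, estimate the difference in free energy by the one in electronic energy; eight times out of ten the two lie within 1.6 kcal/mol; the ranking is kept in 52 of 61 ranked pairs; the 0.8 kcal/mol of a difference compares with 17.8 kcal/mol for a reaction energy on its own: at least double; the accuracy of the harmonic treatment is not what these counts test. This pair: a change of 0.3 kcal/mol in the difference, within the 1.6 kcal/mol that covers eight pairs in ten; in electronic energy as in free energy, the lower reaction energy belongs to the 3-cyanophenyl member.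

How often such an estimate holds was counted on some computed cases of the class; for further cases it may hold less often.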